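On seeing `C[N+:1](=[CH2:9])[CH2-:3].CCC[C:6](C)=[CH2:8]>>CCC[C@:6]1(C)[CH2:3][N:1](C)[CH2:9][CH2:8]1`, the forecaster reasoned that a lone methyl group on nitrogen and two bare terminal carbons made for an unstabilized, high-lying, very reactive dipole. The step drawn here, read from left to right, is a 1,3-dipolar cycloaddition of an azomethine ylide to an alkene. Partner A is `[CH2:9]=[N+:1]([CH2-:3])C`, which bears N1, C3 and C9, and partner B is `[CH2:8]=[C:6](C)CCC`, which bears C6 and C8. In partner A, N1 stands between C3 and C9 and carries a methyl group. Partner B has its double bond between C8, a terminal methylene, and C6, which bears a methyl and a propyl group. In the product `CCC[C@@:6]1(C)[CH2:8][CH2:9][N:1](C)[CH2:3]1`, C9 is joined to C8 and C3 is joined to C6, and the five atoms N1, C3, C6, C8 and C9 make up a ring. As drawn, C9-C8 and C3-C6 are the two bonds that form.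

From these structures the forecaster expected a strongly exothermic step because two strong new bonds would be gained for one pi bond and a delocalized ylide. It concluded that the transition state should be early and that both forming bonds should still be long there. The two new bonds were not expected to develop to the same extent. The forecaster judged the unsubstituted C8 to be the easier point of attack for C9. C6 would become a quaternary centre, and the forecaster argued that the approach of C3 should be harder there. The C3-C6 bond was therefore expected to trail, so that C9-C8 should be clearly the shorter distance at the transition state. The forecaster reasoned that a reactive ylide would be offset by an unactivated alkene and by the difficult approach at C6, and it judged the barrier from the preformed complex on that balance.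

The calculation can now be set beside this reasoning, one item at a time. Before any energy is quoted, a word on convention: what follows is electronic energy at ωB97M-V/def2-TZVP on geometries from B3LYP-D3(BJ)/def2-SVP in the gas phase, with each barrier counted from the complex of the two partners, wherever nothing else is named. How much energy does the whole step release? For the overall change from the complex to the ring, the calculation yields a -63.7 kcal/mol reaction energy in electronic energy between the minima at the two ends of the path at ωB97M-V/def2-TZVP//B3LYP-D3(BJ)/def2-SVP in the gas phase.

What do the two partners bring to the encounter in their frontier orbitals? Partner A brings the HOMO of partner A at -4.2 eV at B3LYP-D3(BJ)/def2-SVP and the LUMO of partner A at 0.0 eV at B3LYP-D3(BJ)/def2-SVP. Partner B brings the HOMO of partner B at -6.7 eV at B3LYP-D3(BJ)/def2-SVP and the LUMO of partner B at 0.5 eV at B3LYP-D3(BJ)/def2-SVP. Read across the two molecules, the gap from the HOMO of partner A to the LUMO of partner B at B3LYP-D3(BJ)/def2-SVP, 4.7 eV, is smaller than the gap from the HOMO of partner B to the LUMO of partner A at B3LYP-D3(BJ)/def2-SVP, 6.7 eV. One further convention belongs here: the bond orders are of Wiberg's kind, in the IAO basis and the charges are IAO charges, at B3LYP-D3(BJ)/def2-SVP. How much charge passes between the partners on the way to the saddle point? Partner A has given up 0.12 e of charge at the transition state, and partner B has taken up 0.12 e of charge at the transition state.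

What does it cost to bring the two molecules into the shapes they adopt at the saddle point? The electronic distortion energy of partner A at B3LYP-D3(BJ)/def2-SVP in the gas phase, 5.6 kcal/mol, and that of partner B, 6.1 kcal/mol, are about the same. Opposite that cost the calculation places an electronic interaction energy of -12.5 kcal/mol between the two distorted partners at the transition state at B3LYP-D3(BJ)/def2-SVP in the gas phase.

How high, then, is the pass itself? The path from the complex crosses a barrier that comes to 6.7 kcal/mol in electronic energy above the complex of the two partners at ωB97M-V/def2-TZVP//B3LYP-D3(BJ)/def2-SVP in the gas phase. The blind forecast of 11.0 kcal/mol for the barrier in electronic energy above the complex of the two partners at ωB97M-V/def2-TZVP//B3LYP-D3(BJ)/def2-SVP in the gas phase turned out 4.3 kcal/mol too high.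

How far apart do the reacting carbons stand at that point? The optimised structure has C9-C8 measuring 2.49 Å at the transition state. The forecast of 2.20 Å for C9-C8 turned out 0.29 Å too short. The same structure has C3-C6 measuring 2.49 Å. The forecast of 2.45 Å for C3-C6 turned out 0.04 Å too short, which counts as a hit. Taken at the other end of the path, the ring has C9-C8 measuring 1.54 Å at the product end of the path and C3-C6 measuring 1.58 Å.

The bond orders give a second measure of the same geometry. The saddle point carries a C9-C8 bond order of 0.26 at the transition state and a C3-C6 bond order of 0.24. Within the bonds of the partners themselves, the calculation assigns a C9-N1 bond order of 1.34, an N1-C3 bond order of 1.33 and a C8-C6 bond order of 1.65. For the pair of forming bonds the calculation reports a synchronicity of 0.98 at the transition state. At the transition state, C9-C8 and C3-C6 are about equally far along. The two forming bonds have made 25% of their change in bond order on average at the transition state. As to the place of the saddle point along the path, the blind forecast that the transition state would be early holds: the transition state is early.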